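`C1CCC(/[CH:9]=[CH:4]\[CH2:7][O:8][C:3]#[N:2])C1>>C1CCC([C@@H:9]([N:2]=[C:3]=[O:8])[CH:4]=[CH2:7])C1`

`Fc1cc(F)cc(/[CH:9]=[CH:4]\[CH2:7][O:8][C:3]#[N:2])c1>>Fc1cc(F)cc([C@@H:9]([N:2]=[C:3]=[O:8])[CH:4]=[CH2:7])c1`

One class holds both reactions shown: taken from left to right as drawn, either one is a [3,3]-sigmatropic rearrangement of an allylic cyanate or thiocyanate to an isocyanate or isothiocyanate.

The one change between the two structures is the group on C9: a cyclopentyl ring in the cyclopentyl member, a 3,5-difluorophenyl ring in the 3,5-difluorophenyl member. On the left-hand side of each reaction stands the allylic cyanate. C9 is double-bonded to C4, C4 is bonded to the methylene carbon C7, C7 carries O8, and O8 is attached to C3, which is triple-bonded to N2. On the right-hand side stands the allylic isocyanate, with a terminal vinyl group made of C4 and C7 and an isocyanate chain running N2, C3, O8. The drawings differ in the same way in both members. N2-C9 forms, a bond that the left-hand side lacks. O8-C7 breaks, and the right-hand side has no link between those atoms. C4-C9 drops to a single bond. C7-C4 rises to a double bond. N2-C3 drops to a double bond. C3-O8 rises to a double bond. The changed group sits directly on C9, an atom whose bonds change, on both sides: on an alkene carbon at the left, on the carbon that holds N2 at the right.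

Structures are not part of the comparison: reactants and products are the gas-phase ones in both media; neither the kind of energy nor the level changes: each number is an electronic reaction energy at B3LYP-D3(BJ)/def2-SVP; lower means more negative or less positive, and a lower member is named only where the two differ by more than 1.0 kcal/mol; both reaction energies are defined alike: the difference between the reactant and the product, each at its lowest located minimum, with the left-hand side subtracted.

In the gas phase the cyclopentyl member shows a reaction energy of -30.2 kcal/mol, the 3,5-difluorophenyl member one of -28.0 kcal/mol: a difference of 2.2 kcal/mol, and the cyclopentyl member lies lower.

In a conductor-like polarizable continuum model of acetonitrile the reaction energy of the cyclopentyl member is -27.2 kcal/mol and that of the 3,5-difluorophenyl member -24.8 kcal/mol: a difference of 2.4 kcal/mol, and the cyclopentyl member lies lower.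

The difference, the 3,5-difluorophenyl member's reaction energy less the cyclopentyl member's, is itself a reaction energy: that of a formal exchange, the 3,5-difluorophenyl member's reaction run forwards and the cyclopentyl member's run backwards.

The step from the gas phase to the conductor-like model of acetonitrile changes the reaction energy of the cyclopentyl member by +3.0 kcal/mol and that of the 3,5-difluorophenyl member by +3.2 kcal/mol; the difference was +2.2 kcal/mol and becomes +2.4 kcal/mol: a change of 0.2 kcal/mol.

In this class, where 205 pairs of 147 reactions are counted, this change of medium shifts a reaction energy by 2.8 kcal/mol and the difference within a pair by 0.5 kcal/mol, median sizes; in eight pairs out of ten the difference changes by at most 1.0 kcal/mol; a lower member can be named in the gas phase in 151 pairs: in the conductor-like model of acetonitrile the same member is lower in 136, the other in none, and the call is too close in 15; that count includes this pair.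

Looking ahead to the next pair of this class, take the difference in the conductor-like model of acetonitrile to be its value in the gas phase: within 1.0 kcal/mol of that value eight times out of ten; the ranking is kept in 136 of 151 ranked pairs; one reaction energy alone shifts by 2.8 kcal/mol in the median, at least double the 0.5 kcal/mol of a difference; the counts compare one setting with the other and give no verdict on the continuum model.

The rule, applied to this pair, misses by 0.2 kcal/mol, within the 1.0 kcal/mol allowed; in the gas phase as in the conductor-like model of acetonitrile, the lower reaction energy belongs to the cyclopentyl member.

How often such an estimate holds was counted on some computed cases of the class; for further cases it may hold less often.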